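`CC(=O)[CH:5]=[N+:2]=[N-:1].C/[CH:9]=[CH:7]/CO`

Two bonds have to be made here: C5-C9 forms and N1-C7 forms. No bond is broken outright. The partners are the diazo ketone `CC(=O)[CH:5]=[N+:2]=[N-:1]` and the allylic alcohol `C/[CH:9]=[CH:7]/CO`. In the diazo compound, C5 carries the acetyl group and is drawn with a double bond to N2, which bears the formal positive charge; the terminal N1 bears the negative one. In the alkene, C9 carries the methyl group and C7 the hydroxymethyl group. The product `CC(=O)[C@@H:5]1[N:2]=[N:1][C@@H:7](CO)[C@@H:9]1C` is a five-membered heterocycle. In it C5-N2 drops to a single bond and C9-C7 drops to a single bond, while the two nitrogens stay joined by a drawn double bond and the formal charges are gone.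

At the saddle point the reacting atoms C5, N2, N1, C7 and C9 form a ring of five atoms, with the acetyl carbonyl group s-trans to the C5-N2 bond. The saddle point and the minima on both sides were optimised at B3LYP-D3(BJ)/def2-SVP in the gas phase; every other level is a single point on those geometries.

What a chemist wants from this is one figure for the barrier. How far does that figure depend on the level named beside it? What is the share of the dispersion term? What does going to the second hybrid level do?

A convention is needed before any energy: barriers are counted from the separated molecules; unless something else is named they are given in electronic energy, in the gas phase, at B3LYP-D3(BJ)/def2-SVP.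

The dispersion term is taken before the other level: at B3LYP-D3(BJ)/def2-SVP, in electronic energy, the D3(BJ) dispersion term lowers the barrier, counted from the separated molecules, by 8.8 kcal/mol. For the other level with the same correction, set against B3LYP-D3(BJ)/def2-SVP, PBE0-D3(BJ)/def2-SVP//B3LYP-D3(BJ)/def2-SVP moves the barrier, counted from the separated molecules, by 0.3 kcal/mol, which counts as about the same, both in electronic energy in the gas phase.

Now the barriers themselves: on the geometries optimised at B3LYP-D3(BJ)/def2-SVP, the saddle point's and those of the minima on both sides, the barrier in electronic energy above the separated molecules in the gas phase comes to 15.7 kcal/mol at B3LYP-D3(BJ)/def2-SVP, 24.5 kcal/mol at B3LYP/def2-SVP and 15.3 kcal/mol at PBE0-D3(BJ)/def2-SVP.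

What does the ring closure give back? At the geometry's own level the calculation finds a reaction energy of -26.6 kcal/mol in electronic energy between the separate, relaxed molecules of the two sides at B3LYP-D3(BJ)/def2-SVP in the gas phase. With the dispersion term left out, the result is a reaction energy of -18.7 kcal/mol in electronic energy between the separate, relaxed molecules of the two sides at B3LYP/def2-SVP//B3LYP-D3(BJ)/def2-SVP in the gas phase. The remaining level yields a reaction energy of -34.4 kcal/mol in electronic energy between the separate, relaxed molecules of the two sides at PBE0-D3(BJ)/def2-SVP//B3LYP-D3(BJ)/def2-SVP in the gas phase.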